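The first thought on seeing `COC(=O)C[N-:1]/[N+:6](C)=[N:2]/C.C[C:3]#[CH:9]>>COC(=O)C[N:1]1[N:6](C)[N:2](C)[CH:9]=[C:3]1C` is of a chain of three nitrogens beside a triple bond. The step drawn here, read from left to right, is a 1,3-dipolar cycloaddition of an azimine to an alkyne. Partner A is `C/[N:2]=[N+:6](\C)[N-:1]CC(=O)OC`, which bears N1, N2 and N6, and partner B is `[CH:9]#[C:3]C`, which bears C3 and C9.

What can be read off the drawing? N1 carries the negative formal charge and the methylene group of the ester. N6 carries the positive formal charge and a methyl group. N2 carries a methyl group and is double-bonded to N6. On the other side, C3 bears a methyl group and C9 bears a hydrogen. The new bonds are N2-C9 and N1-C3. The product is a ring of five atoms, with its three nitrogens joined by single bonds and a double bond left between the two carbons.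

How should the two new bonds compare? The forecaster reasoned that N1 was the nucleophilic end of the dipole. It expected the methyl group on C3 to hold back N1-C3, and it reasoned that N2-C9 would close more readily at the bare terminal carbon. The forecaster guessed a length for each bond on that account, with N2-C9 the shorter of the two.

How hard should the step be? The forecaster reasoned that partner B lacked an activating group and that the orbital match was the less favourable one, so the electronic barrier should be moderate. It argued that the loss of translational and rotational freedom would add an entropic cost on top of that. The forecaster concluded with a single figure for the free-energy barrier that would cover both costs.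

Where on the path should the saddle point lie? The forecaster judged that the large reorganisation of bonds and the loss of the alkyne pi system would put the transition state midway.

The lengths come first. The optimised saddle point has N2-C9 at 2.06 Å at the transition state. The forecast of 2.12 Å for N2-C9 came out 0.06 Å too long, which counts as a hit. Its partner bond appears as N1-C3 at 2.25 Å. The forecast of 2.30 Å for N1-C3 came out 0.05 Å too long, which counts as a hit. Where the two bonds arrive, the computed structure has N2-C9 at 1.42 Å at the product end of the path and N1-C3 at 1.43 Å.

How far have the bonds come at the saddle point? Bond orders are Wiberg bond orders in the IAO basis and charges are IAO charges, at B3LYP-D3(BJ)/def2-SVP. The calculation has N2-C9 with a bond order of 0.37 at the transition state and N1-C3 with a bond order of 0.29. Within the nitrogen chain there stand N2-N6 with a bond order of 1.31 and N6-N1 with a bond order of 1.29. The pair of carbons comes with C9-C3 with a bond order of 2.47. Set against the whole change, N2-C9 stands at 35% of its change in bond order, and N1-C3 stands at 28% of its change in bond order. On average the two forming bonds stand at 32% of their change in bond order. Along the path the bonds change in one stage. The blind forecast that the transition state would be central does not hold: the transition state is early.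

What remains is the energy, and how high the saddle point stands. Unless something else is named, an energy here is a free energy (low modes after Grimme, 1 atm) at ωB97M-V/def2-TZVP on geometries from B3LYP-D3(BJ)/def2-SVP in the gas phase and a barrier is counted from the separated molecules. Each partner pays for the change of shape it has to undergo on the way there. For partner A the calculation has an electronic distortion energy of partner A of 21.9 kcal/mol at B3LYP-D3(BJ)/def2-SVP in the gas phase. Partner B comes with an electronic distortion energy of partner B of 10.7 kcal/mol at B3LYP-D3(BJ)/def2-SVP in the gas phase. Between the two stands an electronic interaction energy of -9.8 kcal/mol between the two distorted partners at the transition state at B3LYP-D3(BJ)/def2-SVP in the gas phase. The step from end to end has a reaction energy that comes to -35.2 kcal/mol in free energy (low modes after Grimme, 1 atm) between the separate, relaxed molecules of the two sides at ωB97M-V/def2-TZVP//B3LYP-D3(BJ)/def2-SVP in the gas phase. The saddle point and the two partners are separated by a barrier that comes to 22.9 kcal/mol in electronic energy above the separated molecules at B3LYP-D3(BJ)/def2-SVP in the gas phase. In the end the step faces a barrier that comes to 41.8 kcal/mol in free energy (low modes after Grimme, 1 atm) above the separated molecules at ωB97M-V/def2-TZVP//B3LYP-D3(BJ)/def2-SVP in the gas phase. The blind forecast of 27.0 kcal/mol for the barrier in free energy (low modes after Grimme, 1 atm) above the separated molecules at ωB97M-V/def2-TZVP//B3LYP-D3(BJ)/def2-SVP in the gas phase came out 14.8 kcal/mol too low.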